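Look at the two molecules with me before any energy comes in. The first is `C[C:8]1=[C:1]=[CH:2]1`, a three-membered carbon ring in which C1 is drawn with a double bond to each of its ring neighbours; C8 bears a methyl group and C2 bears a hydrogen. The second is `C[CH:5]1N[CH2:3]1`, also a three-membered ring, made of a nitrogen and the two carbons C5 and C3; C5 carries a methyl group, while C3 is a methylene end.

What has to happen to reach `C[C:8]1=[CH:2][C:1]12[CH2:3]N[CH:5]2C`? Read the labels. C5-C1 forms and C3-C1 forms, both at the same carbon of the first ring, and C5-C3 breaks. C1 is thereby placed between the two carbons that used to be neighbours, so the nitrogen ring in the product has four members and shares the single atom C1 with the carbon ring. In the drawing C8-C1 drops to a single bond, C2-C1 drops to a single bond, and C8-C2 rises to a double bond.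

The saddle point and the minima on both sides were optimised at B3LYP-D3(BJ)/def2-SVP; the remaining levels are single points on those structures. Two questions are open. How high is the barrier? And what does a change of level do to that number?

A convention comes before the energies: unless something else is named, an energy here is an electronic energy at B3LYP-D3(BJ)/def2-SVP in the gas phase, and a barrier is counted from the separated molecules.

Start with the dispersion term, and you find that at B3LYP-D3(BJ)/def2-SVP, in electronic energy, the D3(BJ) dispersion term lowers the barrier, counted from the separated molecules, by 5.7 kcal/mol. Which level comes next? Here, going from B3LYP-D3(BJ)/def2-SVP to M06-2X/def2-TZVP//B3LYP-D3(BJ)/def2-SVP, in electronic energy in the gas phase, raises the barrier, counted from the separated molecules, by 5.3 kcal/mol. For the last level on our list, going from B3LYP-D3(BJ)/def2-SVP to ωB97M-V/def2-TZVP//B3LYP-D3(BJ)/def2-SVP, in electronic energy in the gas phase, raises the barrier, counted from the separated molecules, by 6.2 kcal/mol.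

Now the barriers themselves: with the saddle point and the minima on both sides kept as optimised at B3LYP-D3(BJ)/def2-SVP, the barrier in electronic energy above the separated molecules in the gas phase comes to 52.6 kcal/mol at B3LYP-D3(BJ)/def2-SVP, 58.3 kcal/mol at B3LYP/def2-SVP, 57.9 kcal/mol at M06-2X/def2-TZVP and 58.8 kcal/mol at ωB97M-V/def2-TZVP.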